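`C[Si:2](C)(C)[N:8]1CC[C@H](CC#N)[C:4]1=[O:5]`

Si2 carries three methyl groups and is bonded to the ring nitrogen N8. N8 is also bonded to C4, the carbonyl carbon that bears O5. The ring carbon next to C4 bears a cyanomethyl group. The ring as drawn has five members.

What does the step do to these atoms? The reaction as drawn is `C[Si:2](C)(C)[N:8]1CC[C@H](CC#N)[C:4]1=[O:5]>>C[Si:2](C)(C)[O:5][C:4]1=[N:8]CC[C@@H]1CC#N`. The step drawn here, read from left to right, is a 1,3-shift of a silyl group from nitrogen to oxygen. Si2-O5 forms and Si2-N8 breaks. N8-C4 rises to a double bond, and C4-O5 drops to a single bond.

What should this cost? The forecaster pictured silicon bridging nitrogen and oxygen at the saddle point. It reasoned that silicon would expand its coordination to do so. It expected the cost to lie in that bridging geometry and in partly giving up the amide delocalization before the new silicon-oxygen bond is made.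

Where should the step end? The forecaster reasoned that the product would gain a strong silicon-oxygen bond and a carbon-nitrogen double bond. It expected the product to give up the amide delocalization and a weaker silicon-nitrogen bond. It reasoned that silyl groups would prefer oxygen over nitrogen. It concluded that the product would lie below the reactant.

How high is the barrier, then? For all that comes next, energies are given in electronic energy at ωB97M-V/def2-TZVP//B3LYP-D3(BJ)/def2-SVP in the gas phase, unless something else is named, and a barrier is counted from the reactant at its lowest located minimum. The calculation finds a barrier in electronic energy above the reactant at its lowest located minimum at ωB97M-V/def2-TZVP//B3LYP-D3(BJ)/def2-SVP in the gas phase that comes to 25.4 kcal/mol. The blind forecast of 30.0 kcal/mol for the barrier in electronic energy above the reactant at its lowest located minimum at ωB97M-V/def2-TZVP//B3LYP-D3(BJ)/def2-SVP in the gas phase was 4.6 kcal/mol too high.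

Does that number stay put when the kind of energy changes? Zero-point energy enters first, and the saddle point now stands at a barrier in electronic energy with zero-point energy above the reactant at its lowest located minimum at ωB97M-V/def2-TZVP//B3LYP-D3(BJ)/def2-SVP in the gas phase that comes to 24.7 kcal/mol. Going from electronic energy to electronic energy with zero-point energy at B3LYP-D3(BJ)/def2-SVP in the gas phase moves the barrier, counted from the reactant at its lowest located minimum, by 0.7 kcal/mol, which counts as about the same.

The enthalpy of activation is the enthalpy of the saddle point minus that of the reactant, with zero-point and thermal vibrational terms included. Here the step has a barrier in enthalpy above the reactant at its lowest located minimum at ωB97M-V/def2-TZVP//B3LYP-D3(BJ)/def2-SVP in the gas phase that comes to 24.4 kcal/mol.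

Free energy is the next kind to ask about. The harmonic treatment gives a barrier in free energy (harmonic, 1 atm) above the reactant at its lowest located minimum at ωB97M-V/def2-TZVP//B3LYP-D3(BJ)/def2-SVP in the gas phase that comes to 24.6 kcal/mol. Going from electronic energy to free energy (harmonic, 1 atm) at B3LYP-D3(BJ)/def2-SVP in the gas phase moves the barrier, counted from the reactant at its lowest located minimum, by 0.8 kcal/mol, which counts as about the same.

What of the low modes? Their treatment gives a barrier in free energy (low modes after Grimme, 1 atm) above the reactant at its lowest located minimum at ωB97M-V/def2-TZVP//B3LYP-D3(BJ)/def2-SVP in the gas phase that comes to 24.8 kcal/mol. Going from electronic energy to free energy (low modes after Grimme, 1 atm) at B3LYP-D3(BJ)/def2-SVP in the gas phase moves the barrier, counted from the reactant at its lowest located minimum, by 0.6 kcal/mol, which counts as about the same.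

The standard state comes last. With that change the two treatments stand at a barrier in free energy (harmonic, 1 M) above the reactant at its lowest located minimum at ωB97M-V/def2-TZVP//B3LYP-D3(BJ)/def2-SVP in the gas phase that comes to 24.6 kcal/mol and a barrier in free energy (low modes after Grimme, 1 M) above the reactant at its lowest located minimum at ωB97M-V/def2-TZVP//B3LYP-D3(BJ)/def2-SVP in the gas phase that comes to 24.8 kcal/mol.

From where else can the count start? The path has a starting point of its own at its reactant end. From that minimum the calculation has a barrier in electronic energy above the minimum at the reactant end of the path at ωB97M-V/def2-TZVP//B3LYP-D3(BJ)/def2-SVP in the gas phase that comes to 25.4 kcal/mol.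

Where does the step lead? The path ends with a reaction energy in electronic energy between the minima at the two ends of the path at ωB97M-V/def2-TZVP//B3LYP-D3(BJ)/def2-SVP in the gas phase that comes to 4.8 kcal/mol. The geometry method gives a reaction energy in electronic energy between the minima at the two ends of the path at B3LYP-D3(BJ)/def2-SVP in the gas phase that comes to 8.0 kcal/mol. The relaxed molecules show a reaction energy in electronic energy between the separate, relaxed molecules of the two sides at ωB97M-V/def2-TZVP//B3LYP-D3(BJ)/def2-SVP in the gas phase that comes to 4.1 kcal/mol. The blind forecast of -3.0 kcal/mol for the reaction energy in electronic energy between the separate, relaxed molecules of the two sides at ωB97M-V/def2-TZVP//B3LYP-D3(BJ)/def2-SVP in the gas phase was 7.1 kcal/mol too low.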